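Look at this step: `Cc1nnc([S@@+]([O-])C[C:4](c2ccc([N+](=O)[O-])cc2)=[O:1])s1.[IrH+:5]<-1<-2<-3<-45(<-[NH2:3]CC[N:7]5S(=O)(c5ccc(cc5)C)=O)<-[c]5(C)[c]4(C)[c]3([c]2(C)[c-]15C)C>>Cc1nnc([S@@+]([O-])C[C@@H:4](c2ccc([N+](=O)[O-])cc2)[OH:1])s1.[Ir+:5]<-1<-2<-3<-45(<-[c-]6(C)[c]4(C)[c]1([c]3(C)[c]26C)C)[NH:3]CC[N:7]5S(c1ccc(cc1)C)(=O)=O`. Start at the methyl group on the thiadiazole ring and walk along. The ring carries a sulfinyl sulfur, a methylene follows, and then comes C4, the ketone carbon, bonded to O1 and to a para-nitrophenyl ring. At the start and at the end the two drawn molecules form a single complex. Energies and coordinates were taken from a neural network potential named OrbMol v2. What sits on Ir5? The ligands of Ir5 at the start include pentamethylcyclopentadienyl and a tosylated ethylenediamine. Ir5 also holds H5, and N3 holds H3. How do you read that metal? An arrow marks a ligand atom that lends electrons to the metal, and arrows from neighbouring carbons stand for one side-on hold. And its charge? The charges drawn on the metal and on its ring cancel, and the complex is neutral. What happens here is the reduction of a carbonyl group by an iridium hydride and the amine bound beside it. As drawn, C4-H5 and O1-H3 form, and Ir5-H5 and N3-H3 break.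

The forecaster was given the drawing, the kind of step, the method and a note on the starting form, and no number. The forecaster read the iridium hydride as electron rich, with the five-methyl ring a strong donor and N3 neutral, while the tosyl group on N7 tempered the hydride a little and helped the unsaturated metal product. It judged the ketone a strong acceptor, its C4 made more electrophilic by the nitroaryl ring and the sulfinyl-bearing methylene. N3-H3 was taken to hold O1 by a hydrogen bond already in the starting minimum, preorganising a six-membered arrangement, with the hydride leading and the proton lagging in a concerted, asynchronous path. That hold gave the barrier no help, yet the activated carbonyl seemed enough to keep it modest. The forecaster then weighed the lost carbon-oxygen pi bond and the new carbon-hydrogen and oxygen-hydrogen bonds against the strong iridium-hydrogen bond given up and the strained metal amide formed, and, even with nitrogen-to-metal donation and the new alcohol reaching back to N3, judged the step balanced and a little uphill. It reasoned that an activated acceptor implied an early saddle point, with the forming bond from C4 to H5 still long and the bond from Ir5 to H5 only a little stretched.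

Now the calculation. OrbMol v2 was fitted to ωB97M-V/def2-TZVPD, and a small network taught at this level on like steps corrected the electronic energies. Electronic energies contain no zero-point energy, and a hydrogen moves in this step. Gas-phase electronic energy is meant, counted from the starting minimum. The step climbs a barrier of 11.9 kcal/mol. Just one starting conformer and arrangement of the partners was followed. For the barrier the guess came to 9.0 kcal/mol, 2.9 kcal/mol too low. Counted from the start, the final form is 5.2 kcal/mol lower, and the final form then faces a return barrier of 17.1 kcal/mol. The guess of 3.0 kcal/mol for end minus start turned out 8.2 kcal/mol too high.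

What happens to the hydride? Ir5-H5 is 1.60 Å in the starting form and 1.84 Å at the top of the barrier. The forecast of 1.70 Å for Ir5-H5 at the saddle point turned out 0.14 Å too short. And at the carbon? C4-H5 is 1.27 Å at the top of the barrier and 1.10 Å in the final form. The forecast of 1.65 Å for C4-H5 at the saddle point was 0.38 Å too long. What about the ketone? O1-C4 reads 1.30 Å at the top of the barrier, against 1.22 Å in the starting form and 1.40 Å in the final form. How does the metal respond? Ir5-N3 runs from 2.16 Å in the starting form to 2.12 Å at the top of the barrier and to 1.99 Å in the final form. Ir5-N7 runs from 2.15 Å through 2.10 Å at the top of the barrier to 2.01 Å. And the angles? The angle Ir5-H5-C4 measures 157° at the top of the barrier, and at the top of the barrier the angle N3-H3-O1 comes to 156°. Finally, the proton. N3-H3 is 1.02 Å in the starting form and 1.05 Å at the top of the barrier. O1-H3 is 1.00 Å in the final form. No length is given for O1-H3 in the transition state, where the method is less sure.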